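`C[C:8](=O)[O:4]/[CH:7]=[N:6]/c1ccc(F)cc1>>C[C:8](=O)[N:6](c1ccc(F)cc1)[CH:7]=[O:4]`

`C[C:8](=O)[O:4]/[CH:7]=[N:6]/c1ccccc1>>C[C:8](=O)[N:6](c1ccccc1)[CH:7]=[O:4]`

The pair shown is made of two reactions of a single class: from left to right as drawn, a Mumm rearrangement each time.

Same in both reactions: the labelled atoms O4, C7, N6 and C8, and the way they are joined on each side. On the left-hand side of the 4-fluorophenyl member and of the phenyl member stands a single molecule. Its acetyl group, with C8 as the carbonyl carbon, is bound through O4 to C7. C7 carries one hydrogen and is double-bonded to N6, and N6 carries the aryl ring. The right-hand side is again a single molecule, now with three carbon groups on N6: the acetyl group through C8, a formyl group through C7 with O4 as its oxygen, and the aryl ring. New on the right: the N6-C8 bond. Gone from the left: the O4-C8 bond. C7-O4 rises to a double bond, and C7-N6 drops to a single bond.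

The one changed group is the aryl ring: 4-fluorophenyl in the 4-fluorophenyl member, phenyl in the phenyl member. On each side it is bonded directly to N6, an atom whose bonds change. The fluorine sits further off, at the ring position para to N6, where the phenyl member has a hydrogen.

For both members the reaction energy is taken between the reactant and the product, each at its lowest located minimum, right-hand side less left-hand side; lower means further towards the negative; at 1.0 kcal/mol or less apart, two reaction energies are too close to call; the same structures, optimised at B3LYP-D3(BJ)/def2-SVP, are used for both kinds of energy, and the harmonic frequencies come from that level; the reaction energies compared come from the single level B3LYP-D3(BJ)/def2-SVP, for the gas phase; each free energy is that of ideal gases at 1 atm and 298.15 K.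

The reaction energies in electronic energy are -13.7 kcal/mol (the 4-fluorophenyl member) and -17.5 kcal/mol (the phenyl member); the two differ by 3.8 kcal/mol, with the phenyl member the lower.

In free energy the reaction energy of the 4-fluorophenyl member is -13.1 kcal/mol and that of the phenyl member -16.8 kcal/mol; the two differ by 3.7 kcal/mol, with the phenyl member the lower.

Subtracting the 4-fluorophenyl member's reaction energy from the phenyl member's gives the energy of a formal exchange: the phenyl member's reaction forwards, the 4-fluorophenyl member's backwards.

The step from electronic energy to free energy changes the reaction energy of the 4-fluorophenyl member by +0.6 kcal/mol and that of the phenyl member by +0.7 kcal/mol; the difference between the two changes by 0.1 kcal/mol, from -3.8 kcal/mol to -3.7 kcal/mol.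

Within the class (136 counted pairs from 109 reactions), 0.6 kcal/mol is the median size of a difference's change, 1.6 kcal/mol that of a reaction energy's shift; in eight pairs out of ten the change is 1.0 kcal/mol or less; 96 pairs can be ranked in electronic energy, and in free energy the ranking is unchanged in 91, reversed in none and lost, as too close, in 5; that count includes this pair.

If the pair is a new one of this class, carry the difference in electronic energy over unchanged; eight times out of ten the difference in free energy lies within 1.0 kcal/mol of that; in 91 of the 96 ranked pairs the lower member stays the same; for a single reaction energy the median shift is 1.6 kcal/mol, two times the difference's 0.6 kcal/mol or more; the counts compare one setting with the other and give no verdict on the harmonic treatment.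

Held against that rule, this pair's difference changes by 0.1 kcal/mol, within the rule's 1.0 kcal/mol; in electronic energy as in free energy, the lower reaction energy belongs to the phenyl member.

How often such an estimate holds was counted on some computed cases of the class; for further cases it may hold less often.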